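`[CH:2]#[N+:3][S-:4].CS[CH:1]=[CH2:5]>>CS[C@@H:1]1[S:4][N:3]=[CH:2][CH2:5]1`

`CCC[C:2]#[N+:3][S-:4].CS[CH:1]=[CH2:5]>>CCC[C:2]1=[N:3][S:4][C@H:1](SC)[CH2:5]1`

Each of the two reactions drawn here, read from left to right, is a 1,3-dipolar cycloaddition of a nitrile sulfide to an alkene.

In both reactions the alkene partner is the same: a vinyl sulfide whose C1 carries a methylthio group and whose C5 is a methylene end, with C1 and C5 joined by a double bond. The dipole in both is a chain of three atoms, C2, N3 and S4, with a formal positive charge on N3 and a formal negative charge on S4, and C2-N3 is drawn as a triple bond. Two bonds form in both reactions, C2-C5 and S4-C1, and no bond breaks. C5-C1 drops to a single bond, and C2-N3 is drawn as a double bond in the product. The one group that is changed sits on C2, an atom that gains a bond: the hydrogen member has a hydrogen atom there, and the propyl member has an unbranched chain of three carbons, attached through its end carbon. Each product is a neutral five-membered ring, a dihydroisothiazole. The ring runs through S4, N3, C2, C5 and C1, and the methylthio group stands on C1, a stereocentre as drawn.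

One set of geometries, from B3LYP-D3(BJ)/def2-SVP, serves both levels; gaps of 1.0 kcal/mol or less are left uncalled; either member's barrier starts from the separated molecules; all barriers here are electronic energies in the gas phase.

For the hydrogen member the barrier at M06-2X/def2-TZVP is 6.4 kcal/mol, for the propyl member it is 8.0 kcal/mol, a gap of 1.6 kcal/mol with the hydrogen member as the lower.

At ωB97M-V/def2-TZVP the barrier is 6.5 kcal/mol for the hydrogen member and 7.3 kcal/mol for the propyl member: the two lie 0.8 kcal/mol apart, too close to call.

The barriers move by +0.1 kcal/mol for the hydrogen member and by -0.7 kcal/mol for the propyl member between M06-2X/def2-TZVP and ωB97M-V/def2-TZVP; the propyl member's barrier less the hydrogen member's makes a gap of +1.6 kcal/mol before the change and of +0.8 kcal/mol after, a move of 0.8 kcal/mol.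

Taking the counted pairs of the class together, 1,039 pairs of 586 reactions, barriers move by 1.3 kcal/mol in the median, gaps by 0.3 kcal/mol, each taken without its sign; in eight of ten pairs the gap moves by 0.5 kcal/mol at most; counted over the 696 pairs whose gap is called at M06-2X/def2-TZVP: the same order at ωB97M-V/def2-TZVP in 641, the other order in none, too close to call in 55; this pair is among those counted.

If a further pair of this class is in question, the gap at M06-2X/def2-TZVP stands for the gap at ωB97M-V/def2-TZVP, give or take 0.5 kcal/mol in eight cases of ten; a barrier by itself moves by 1.3 kcal/mol in the median, at least twice as far as a gap (0.3 kcal/mol); how true either level is lies outside these numbers.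

Here the gap moves by 0.8 kcal/mol, which is beyond the allowance of 0.5 kcal/mol; the hydrogen member has the lower barrier at M06-2X/def2-TZVP; at ωB97M-V/def2-TZVP the two are too close to call.

How often such an estimate holds was counted on some computed cases of the class; for further cases it may hold less often.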